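`CC(C)(OC(F)(F)F)[C:4]#[CH:6].C[S:5][OH:2]>>CC(C)(OC(F)(F)F)/[CH:4]=[CH:6]/[S@:5](C)=[O:2]`

`CC(C)(c1cccc(Cl)c1)[C:4]#[CH:6].C[S:5][OH:2]>>CC(C)(c1cccc(Cl)c1)/[CH:4]=[CH:6]/[S@:5](C)=[O:2]`

As drawn, from left to right, either reaction is a syn addition of a sulfenic acid to an alkyne over five centres, giving the vinyl sulfoxide.

The trifluoromethoxy member and the 3-chlorophenyl member differ in one group, and the rest of the two drawings is the same. Each alkyne is terminal: C6 bears a hydrogen, and C4 is bonded to a saturated carbon that carries two methyl groups and the varied group. In the trifluoromethoxy member, that group is joined through its oxygen, which is bonded in turn to a carbon bearing three fluorines. In the 3-chlorophenyl member, it is joined through a carbon of a six-membered benzene ring, with chlorine meta to that link. The varied group stands on the carbon next to C4, an atom at which no bond forms or breaks. The partner in both reactions is methanesulfenic acid, in which S5 carries a methyl group and O2, and O2 carries H2. Two bonds form and one breaks: C4-H2 forms, C6-S5 forms, and O2-H2 breaks. C4-C6, a triple bond in the alkyne, is a double bond in the product, and S5-O2 goes from a single bond to a double bond. Each product is a vinyl sulfoxide, with the former H2 on C4 and with S5 on C6, bearing its methyl group and O2.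

Each structure is the one optimised at B3LYP-D3(BJ)/def2-SVP, whatever the level of its energy; the numbers compared are electronic energies in the gas phase; a gap is called only where it is larger than 1.0 kcal/mol; both members' barriers are counted from the separated molecules.

The trifluoromethoxy member's barrier stands at 11.8 kcal/mol and the 3-chlorophenyl member's at 15.7 kcal/mol at M06-2X/def2-TZVP: the two lie 3.9 kcal/mol apart, and the trifluoromethoxy member has the lower barrier.

At ωB97M-V/def2-TZVP the calculation gives 11.0 kcal/mol for the trifluoromethoxy member and 14.7 kcal/mol for the 3-chlorophenyl member: the two lie 3.7 kcal/mol apart, and the trifluoromethoxy member has the lower barrier.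

The trifluoromethoxy member's barrier moves by -0.8 kcal/mol from M06-2X/def2-TZVP to ωB97M-V/def2-TZVP, the 3-chlorophenyl member's by -1.0 kcal/mol; taken as the 3-chlorophenyl member's barrier less the trifluoromethoxy member's, the gap is +3.9 kcal/mol at M06-2X/def2-TZVP and +3.7 kcal/mol at ωB97M-V/def2-TZVP, a move of 0.2 kcal/mol.

With 217 pairs of 172 reactions of this class counted, a single barrier moves by a median of 0.7 kcal/mol, the gap of a pair by a median of 0.2 kcal/mol, signs left aside; eight of ten gaps keep within 0.4 kcal/mol; among the 104 pairs with a called gap at M06-2X/def2-TZVP the order is the same at ωB97M-V/def2-TZVP for 95, the other way round for none and too close to call for 9; the count holds this pair too.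

For a further pair of this class, carry the gap over from M06-2X/def2-TZVP to ωB97M-V/def2-TZVP unchanged and allow 0.4 kcal/mol, which covers eight cases of ten; a barrier by itself moves by 0.7 kcal/mol in the median, at least twice as far as a gap (0.2 kcal/mol); how true either level is lies outside these numbers.

The gap of this pair moves by 0.2 kcal/mol, which lies within the 0.4 kcal/mol of eight in ten; the pair's order holds: the trifluoromethoxy member has the lower barrier at M06-2X/def2-TZVP and at ωB97M-V/def2-TZVP.

How often such an estimate holds was counted on some computed cases of the class; for further cases it may hold less often.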